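What barrier and what forming-bond length does this radical addition have at the transition state? The numbers come from OrbMol v2, a neural network potential.

The forecaster saw the structures and the bonds that change, and it saw no number of the calculation. The step as drawn is `CO[c:8]1ccc(CCNc2cc(-c3ccccc3Cl)nc3ncnn23)[cH:5][cH:6]1.F[C:9](F)F>>CO[C:8]1=CC=C(CCNc2cc(-c3ccccc3Cl)nc3ncnn23)[CH:5][C@H:6]1[C:9](F)(F)F`. The reaction is an addition of a small carbon radical to a carbon of a six-membered aromatic ring.

In the substrate, C8 carries the methoxy group, and C6 is its ring neighbour, bonded also to C5. The radical carbon C9 bonds to C6, so C6-C9 forms. In the drawn product, C6 carries a hydrogen and the trifluoromethyl group, and C6-C5 and C8-C6 are both drawn as single bonds.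

The forecaster reasoned that the three fluorines made the radical strongly electrophilic and that the ring was electron rich. It expected partial charge transfer from ring to radical to stabilise the transition state. The forecaster judged the step clearly exothermic. The transition state should therefore be early, with a long forming bond. The forecaster argued that the electronic barrier would be very small. It reasoned that the free energy barrier would be dominated by the entropy lost when two species become one.

For the energies, the measure is free energy (Grimme, 1 M) in the gas phase, the zero the separated molecules, save where noted.

Between the two sides of the step, the calculation finds a -12.3 kcal/mol reaction energy between the separate, relaxed molecules of the two sides. Only one starting conformer was followed. The climb to the transition state comes out as a barrier of 11.6 kcal/mol. The blind forecast of 10.5 kcal/mol for the barrier came out 1.1 kcal/mol too low, which counts as a hit. One correction fitted to DFT is in the numbers, the separated reactants raised by four tenths of a kcal/mol.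

Now the geometry, beginning with the two ring bonds at C6. The calculated structures give C6-C5 measuring 1.39 Å at the reactant end of the path and C8-C6 measuring 1.39 Å. Next comes C6-C5 measuring 1.41 Å at the transition state, alongside C8-C6 measuring 1.41 Å. The same two ring bonds then show C6-C5 measuring 1.50 Å at the product end of the path and C8-C6 measuring 1.51 Å. The new bond appears with C6-C9 measuring 1.54 Å. The remaining distance is the one the question asks about, with C6-C9 measuring 2.22 Å at the transition state. The forecast of 2.34 Å for C6-C9 came out 0.12 Å too long, which counts as a hit. The potential imitates ωB97M-V/def2-TZVPD.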